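Trust the drawing and nothing else yet: in `C[CH2:5][OH:6].C/[N:3]=[CH:7]/C1OCCO1>>C[CH:5]=[O:6].C[NH:3][CH2:7]C1OCCO1`, C5 carries a methyl group, the oxygen O6 and the hydrogen H5, and O6 carries H6. In the second reactant N3 carries a methyl group and a double bond to C7, and C7 carries a ring. That ring has five members, two of them oxygen.

Which bonds must change? H5 leaves C5 for C7, and H6 leaves O6 for N3. So H5-C7 and H6-N3 form, while H5-C5 and O6-H6 break. In the drawing C5-O6 rises to a double bond and C7-N3 drops to a single bond. As drawn, from left to right, this step is an uncatalysed transfer of two hydrogens from an alcohol to an imine.

What would one expect from the structures alone? The forecaster pictured both hydrogens in flight at one transition state, and it expected a single stage. The forecaster reasoned that a basic N3 and an acidic O6 should make the motion of H6 the easier one, and it expected H6-N3 to change before H5-C5. The forecaster reasoned that C7 should become more electrophilic as H6 reached N3, and that this should pull H5 across. The passage of H5 between two carbons was expected to be the hard part. The forecaster thought the gas phase would offer no help with the separation of charge, and it guessed the barrier from these grounds. The forecaster judged the overall reaction to be close to thermoneutral, and it expected a central transition state.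

Now the calculation, which earns no credit in advance. Energies are given in electronic energy at B3LYP-D3(BJ)/def2-SVP in the gas phase and a barrier is counted from the complex of the two partners, unless something else is named. The charges are IAO charges and the bond orders are of Wiberg's kind, in the IAO basis.

Where does the transition state lie? The transition state comes at 43% of the stretch of the path in which the bonds change. How far have H5 and H6 travelled between their atoms at that point? At 43% of the stretch of the path in which the bonds change, the electronic energy at B3LYP-D3(BJ)/def2-SVP in the gas phase is 31.1 kcal/mol above the complex of the two partners, with H5-C7 at 1.51 Å (bond order 0.35), H6-N3 at 1.19 Å (0.54), H5-C5 at 1.29 Å (0.57), O6-H6 at 1.29 Å (0.35). The blind forecast that the transition state would be central holds: at the transition state the four forming and breaking bonds stand, on average, at 47% of their change in bond order; under 40% counts as early and over 60% as late, so it is central; the per cent of the stretch measures something else, the place on the way.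

How high is the barrier, then? The calculation gives a 37.3 kcal/mol barrier in electronic energy above the complex of the two partners at ωB97M-V/def2-TZVP//B3LYP-D3(BJ)/def2-SVP in the gas phase. Beside it stands a 31.1 kcal/mol barrier in electronic energy above the complex of the two partners at B3LYP-D3(BJ)/def2-SVP in the gas phase. The blind forecast of 37.0 kcal/mol for the barrier in electronic energy above the complex of the two partners at B3LYP-D3(BJ)/def2-SVP in the gas phase lies 5.9 kcal/mol over the calculated value.

Do the two hydrogens keep any sequence? The blind forecast that H6-N3 would change before H5-C5 along the path has the numbers leaning in its favour: at the transition state they put H6-N3 ahead, though not by enough on every measure for a firm call. And how many stages does the path really have? The forecast that the path would run in one stage holds: the path has a single stage.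

What is left of H5-C5 and O6-H6 further on? At 99% of the stretch of the path in which the bonds change, the electronic energy at B3LYP-D3(BJ)/def2-SVP in the gas phase is 6.9 kcal/mol above the complex of the two partners, with H5-C7 at 1.12 Å (bond order 0.86), H6-N3 at 1.02 Å (0.84), H5-C5 at 1.89 Å (0.06), O6-H6 at 1.76 Å (0.06). From the point at 99% of that stretch the energy has 11.7 kcal/mol yet to fall to the minimum at the product end of the path. The calculation closes with a -4.8 kcal/mol reaction energy in electronic energy between the minima at the two ends of the path at B3LYP-D3(BJ)/def2-SVP in the gas phase. At this level and between these minima, the reaction runs further downhill than the forecaster's guess of close to thermoneutral.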